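Start with the drawing, and as you read it, look at which groups sit on the reacting atoms: `C[C:5](C)=[CH:1]O[C:4](=O)[NH2:6]>>C[C:5](C)([CH:1]1O[C:4]1=O)[NH2:6]`. The class of this step gathers steps that start from one molecule, drawn from two public data sets and recomputed alike, in each of which, as here, a carbon-carbon bond forms, a carbon-nitrogen bond forms, a carbon-nitrogen bond breaks and a carbon-carbon double bond becomes a single bond. The class takes in which changing bonds share an atom and leaves out all else in a structure; in size the members go up to 10 non-hydrogen atoms. What do you see at C5? Two methyl groups and the double bond to C1. And at C1? One hydrogen and an oxygen atom, and that oxygen links C1 to C4. C4 is a carbonyl carbon, and it also holds N6, the nitrogen of an amino group with its two hydrogens. The reactant is therefore a carbamate whose single-bonded oxygen stands on an alkene carbon, and C1 and C4 are joined only through that oxygen. Which bonds change? C4-N6 breaks, and C5-N6 forms: the amino group passes from the carbonyl carbon to the carbon with the two methyl groups. C4-C1 forms as well, and C5-C1 drops to a single bond. At the saddle point the reacting atoms form a ring of four atoms. What is new in the product? It is a lactone with a ring of three atoms, made up of C1, the oxygen and C4, and C5 now bears the amino group. Both barriers are electronic energies in the gas phase, counted from the minimum at the reactant end of the path, on geometries from B3LYP-D3(BJ)/def2-SVP. 86.9 kcal/mol at B3LYP/def2-SVP, 84.7 kcal/mol at B3LYP-D3(BJ)/def2-SVP: this step's barrier moves by -2.2 kcal/mol between the two. That move has a median of -0.7 kcal/mol in its class (182 steps computed alike) and runs from -1.8 kcal/mol to +0.2 kcal/mol in eight of ten: this step lies under the lower end of that span. The class's median move, -0.7 kcal/mol, is smaller than the allowance, so it is the allowance that counts; the barrier at B3LYP-D3(BJ)/def2-SVP of a next step computed alike is estimated by its barrier at B3LYP/def2-SVP with the class's median added, give or take 1.1 kcal/mol: in the class itself that held for eight of ten or more of the steps. With nothing added this step's barrier at B3LYP/def2-SVP lies 2.2 kcal/mol from the one at B3LYP-D3(BJ)/def2-SVP; the class's median brings it to 86.2 kcal/mol, which is 1.5 kcal/mol off: outside the allowance. This step belongs to the 182 steps counted.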